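Which bonds have to be made and broken in `[N-:5]=[N+:1]=[O:8].COC[C:2](C(=O)OC)=[CH2:4]>>COC[C@:2]1(C(=O)OC)[N:5]=[N:1][O:8][CH2:4]1`, and what stands on each side of the arrow? The step drawn here, read from left to right, is a 1,3-dipolar cycloaddition of nitrous oxide to an alkene.

Two bonds have to be made: O8-C4 and N5-C2. No pair of atoms bonded on the left is parted on the right, so no connection between atoms breaks outright. O8-N1 drops to a single bond, and C4-C2 drops to a single bond.

The left side holds two molecules. The first, `[N-:5]=[N+:1]=[O:8]`, is a chain of three atoms with N5 and O8 as its two ends and N1 in the middle. N5 carries a formal negative charge and N1 a formal positive charge. The second, `[CH2:4]=[C:2](COC)C(=O)OC`, is the alkene. C4 is its methylene end, with two hydrogens. C2 is its substituted end and carries a methoxymethyl group and a methyl ester group, the ester joined to C2 through its carbonyl carbon.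

The right side holds one molecule, `COC[C@@:2]1(C(=O)OC)[CH2:4][O:8][N:1]=[N:5]1`, a five-membered ring of C2, N5, N1, O8 and C4. As drawn, it has no formal charges. The oxygen of the ring is attached to the methylene carbon, and the nitrogen N5 to the carbon with the two substituents. C2 is a stereocentre on this side, drawn with one defined configuration.

Both reaction energies are differences between the separate, relaxed molecules of the two sides, product side less reactant side; in this class two molecules become one; everything here is at B3LYP-D3(BJ)/def2-SVP in the gas phase, the geometries and harmonic frequencies too. For this step the calculation gives a reaction energy of -4.5 kcal/mol in electronic energy and of -1.4 kcal/mol with zero-point energy: its correction is +3.1 kcal/mol. Zero-point energy is what vibrations hold even at absolute zero; where two molecules join, part of their translation and rotation turns into new vibrations, which add to the product side's zero-point energy. Whatever the class, over 22,029 computed steps in which two molecules become one, the largest with 28 non-hydrogen atoms, around a median of +4.5 kcal/mol, four in five of the corrections lie from +3.4 kcal/mol to +5.6 kcal/mol; for a step whose class is not counted, that gives: electronic reaction energy plus 4.5 kcal/mol, margin 1.1 kcal/mol. That margin comes from the classes counted, most of them cycloadditions, and holds less often outside them. Set apart as this class, 152 counted steps show a median correction of +3.0 kcal/mol, with +2.5 kcal/mol to +3.4 kcal/mol for four in five; this step's own correction lies inside that range. With the class known, add 3.0 kcal/mol to a further step's electronic reaction energy to get the one with zero-point energy, with a margin of 0.5 kcal/mol, that range's farthest reach from its median; the margins told here describe the correction's spread, not the reaction energy's accuracy. This step by the coarser rule: 0.0 kcal/mol, against -1.4 kcal/mol from the calculation, a gap of 1.4 kcal/mol, outside that rule's margin of 1.1 kcal/mol. The class's rule on this step: -4.5 kcal/mol plus 3.0 kcal/mol gives -1.5 kcal/mol, 0.1 kcal/mol from the computed -1.4 kcal/mol, inside the class's margin of 0.5 kcal/mol; here the class's rule comes nearer.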